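Here is the step as we draw it on the board: `N#CC[C:2]1=[CH:9][CH2:1][S:3](=O)(=O)[C@@H:8]1c1ccccc1>>N#CC/[C:2]([CH:9]=[CH2:1])=[CH:8]\c1ccccc1.O=[S:3]=O`. Let us start with what sits on the reacting atoms. S3 carries two oxygens and is bonded to C1 and C8. C8 bears a phenyl group and a hydrogen, C1 is a plain methylene, and C2, the neighbour of C8, bears a cyanomethyl group. C9 carries one hydrogen and stands double bonded to C2. The ring on the left has five members. Comparing the two sides, we see that C1-S3 and C8-S3 break. We also see that C1-C9 rises to a double bond, C2-C8 rises to a double bond, and C9-C2 drops to a single bond.

The step drawn here, read from left to right, is a cheletropic loss of sulfur dioxide from a 3-sulfolene to a diene.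

From these structures one would expect the phenyl group to decide the timing. The forecaster reasoned that stretching C8-S3 would put developing character on a carbon whose charge or spin could spread into the phenyl ring. It expected C8-S3 to be the weaker bond and to lengthen first. With no such help at the methylene end, C1-S3 should follow behind. The forecaster argued that two strong bonds would have to stretch, and it judged that the transition state would be central. It pictured one transition state on a path of a single stage. The forecaster reasoned that the weakening at C8 should trim the barrier of the plain ring.

We turn to the path now, and what follows is electronic energy at B3LYP-D3(BJ)/def2-SVP in the gas phase wherever nothing else is named, with each barrier counted from the minimum at the reactant end of the path. The charges are IAO charges and the bond orders are of Wiberg's kind, in the IAO basis. Let us look at C1-S3 and C8-S3. 24% into the stretch of the path in which the bonds change, the electronic energy at B3LYP-D3(BJ)/def2-SVP in the gas phase stands at 13.3 kcal/mol above the minimum at the reactant end of the path; C1-S3 is 2.06 Å long (bond order 0.58), C8-S3 is 2.08 Å long (0.54).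

Where does the transition state lie? The transition state lies at 47% of the stretch of the path in which the bonds change. The blind forecast that the transition state would be central holds: judged by how far the bond changes have come, the transition state is central.

Now the height of the climb. In the calculation the transition state carries a barrier of 19.1 kcal/mol in electronic energy above the minimum at the reactant end of the path at B3LYP-D3(BJ)/def2-SVP in the gas phase. Beside it stands a barrier of 32.6 kcal/mol in electronic energy above the minimum at the reactant end of the path at ωB97M-V/def2-TZVP//B3LYP-D3(BJ)/def2-SVP in the gas phase. For the first of these two values, the blind forecast of 30.0 kcal/mol for the barrier in electronic energy above the minimum at the reactant end of the path at B3LYP-D3(BJ)/def2-SVP in the gas phase lies 10.9 kcal/mol over the calculated value.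

Do C1-S3 and C8-S3 change one after the other, or together? The blind forecast that C8-S3 would change before C1-S3 along the path does not hold: along the path C1-S3 and C8-S3 change together.

And how many stages does the path have? The forecast that the path would run in one stage holds: the path has a single stage.

We return to C1-S3 and C8-S3 once again. 100% into the stretch of the path in which the bonds change, the electronic energy at B3LYP-D3(BJ)/def2-SVP in the gas phase stands at 7.8 kcal/mol above the minimum at the reactant end of the path; C1-S3 is 2.96 Å long (bond order 0.04), C8-S3 is 2.74 Å long (0.07). The point at 100% of that stretch is not the path's end: its energy stands 7.7 kcal/mol above the minimum at the product end of the path. The step as a whole has a reaction energy of 0.1 kcal/mol in electronic energy between the minima at the two ends of the path at B3LYP-D3(BJ)/def2-SVP in the gas phase. With the geometries unchanged, a better level, ωB97M-V/def2-TZVP, gives this step a reaction energy of +13.7 kcal/mol.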